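Question: for the step `[H]/N=C1\O[C:8](C)(C)[CH:6]1[C-:3]=[NH2+:7]>>[H]/N=C1\O[C:8](C)(C)[C:3]([NH2:7])=[CH:6]1`, what would one forecast from the structures alone for the barrier, for the lengths of the two changing carbon-carbon bonds and for the position of the transition state, and what does the calculation give?

The forecaster thought at once of a ring expansion by a shift of a carbon atom between two neighbouring carbons. The drawn structures show that much. In the reactant `[H]/N=C1\O[C:8](C)(C)[CH:6]1[C-:3]=[NH2+:7]` a four-membered ring holds the imine carbon, the ring oxygen, C8 and C6, and C3 hangs outside that ring on C6. C3 is drawn with a formal negative charge and a double bond to the positively charged N7. C8 carries two methyl groups. In the product `[H]/N=C1\O[C:8](C)(C)[C:3]([NH2:7])=[CH:6]1` the ring has five members and includes C3. The C8-C3 bond forms. The C8-C6 bond breaks. The reacting atoms C3, C6 and C8 make a ring of three atoms at the transition state.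

The forecaster pictured C3 as a carbene centre bearing an amino group. It reasoned that the migrating C8 would bridge C6 and C3 while the carbene centre takes up electron density from the breaking bond. The forecaster argued that opening the small ring and creating a conjugated double bond should place the product well below the reactant. The forecaster thought the amino group would make C3 a poorer acceptor and so push the barrier up. It reasoned that the two methyl groups should help C8 migrate because the bridged arrangement would tolerate positive character there. Weighing these effects, the forecaster expected a barrier below that of an ordinary alkyl shift onto such a centre. Because of the large driving force, the forecaster expected an early transition state. C8 should then still lie closer to C6 than to C3, with the old bond stretched somewhat and the new contact still long.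

Now the calculation, geometry before energy. It finds that the path runs in one stage, and the saddle point has a single imaginary frequency of 585i cm-1. The reactant starts with a C8-C6 distance of 1.56 Å at the reactant end of the path. The product ends with a C8-C3 distance of 1.52 Å at the product end of the path. Between them, at the bridged arrangement, C8-C6 at the transition state, 2.00 Å, is shorter than C8-C3, 2.18 Å. In the motion across the saddle point, C8-C6 makes up 79% of the stretching of the two forming and breaking bonds in the imaginary mode.

How far have the bonds changed there? A convention is needed: bond orders are Wiberg bond orders in the IAO basis and charges are IAO charges, at B3LYP-D3(BJ)/def2-SVP. By that measure the calculation gives a bond order of 0.51 for C8-C6 at the transition state and a bond order of 0.27 for C8-C3. The two flanking bonds show a bond order of 1.43 for C3-N7 and a bond order of 1.34 for C3-C6. As an overall figure, on average the two forming and breaking bonds stand at 36% of their change in bond order. On the question of positive character at the migrating carbon, the calculation gives C8 with a charge of 0.26 e at the reactant end of the path and then C8 with a charge of 0.29 e at the transition state.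

The energies need a convention too: unless something else is named, an energy here is an electronic energy at ωB97M-V/def2-TZVP on geometries from B3LYP-D3(BJ)/def2-SVP in the gas phase, and a barrier is counted from the minimum at the reactant end of the path. The calculation gives a reaction energy of -49.5 kcal/mol in electronic energy between the minima at the two ends of the path at ωB97M-V/def2-TZVP//B3LYP-D3(BJ)/def2-SVP in the gas phase. For the climb it gives a 38.5 kcal/mol barrier in electronic energy above the minimum at the reactant end of the path at ωB97M-V/def2-TZVP//B3LYP-D3(BJ)/def2-SVP in the gas phase.

The verdicts follow, item by item. On the forming bond: the blind forecast of 2.10 Å for C8-C3 at the transition state came out 0.08 Å too short, which counts as a hit. On the breaking bond: the forecast of 1.85 Å for C8-C6 came out 0.15 Å too short, which counts as a hit. On the position of the saddle point along the path: the blind forecast that the transition state would be early holds: the transition state is early. On the height of the climb: the blind forecast of 14.0 kcal/mol for the barrier in electronic energy above the minimum at the reactant end of the path at ωB97M-V/def2-TZVP//B3LYP-D3(BJ)/def2-SVP in the gas phase came out 24.5 kcal/mol too low.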